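In the reactant `C[C@@H:6]([CH:4]=[CH2:5])[O:2][C:1](C(Cl)(Cl)Cl)=[NH:7]`, a trichloromethyl group sits on C1 and a methyl group on C6. The product is `C/[CH:6]=[CH:4]\[CH2:5][NH:7][C:1](C(Cl)(Cl)Cl)=[O:2]`, and both groups stand on the same carbons there. As drawn, from left to right, this step is a [3,3]-sigmatropic rearrangement of an allylic imidate to an amide (the Overman type).

What does the reactant hold around its reacting atoms? C1 is a carbon with three neighbours: the trichloromethyl group, N7 by a double bond, and O2 by a single bond. N7 bears one hydrogen. O2 links C1 to C6, and C6 bears one hydrogen, the methyl group and C4, which makes it a stereocentre. C4 bears one hydrogen and is joined by a double bond to C5, a methylene end. N7 and C5 are the two ends of an open chain of six atoms: N7, C1, O2, C6, C4, C5.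

Which bonds change? One bond forms and one breaks: N7-C5 forms and O2-C6 breaks. C1-O2 rises to a double bond and N7-C1 drops to a single bond. C6-C4 rises to a double bond and C4-C5 drops to a single bond.

What is new in the product? C1 is now the carbonyl carbon of an amide, and its nitrogen N7 bears C5 and one hydrogen. The new double bond joins C6 and C4, drawn cis, and C6 is no longer a stereocentre.

What shape do the reacting atoms take at the saddle point? In the calculation they form a ring of six atoms, a chair.

On geometries from B3LYP-D3(BJ)/def2-SVP throughout: electronic energies in the gas phase, with barriers from the reactant at its lowest located minimum. This step's barrier is 38.9 kcal/mol at M06-2X/def2-TZVP and 37.4 kcal/mol at ωB97M-V/def2-TZVP: it moves by -1.5 kcal/mol. That move has a median of -2.1 kcal/mol in its class (85 steps computed alike) and runs from -3.0 kcal/mol to -1.4 kcal/mol in eight of ten: this step lies inside that span. The barrier at M06-2X/def2-TZVP with the class's median added came within 0.9 kcal/mol of the barrier at ωB97M-V/def2-TZVP in eight of ten or more of these steps: allow for as much on a next step of the class. This step's own sum, 36.8 kcal/mol, misses its barrier at ωB97M-V/def2-TZVP by 0.6 kcal/mol: within the allowance; without the median added the miss is 1.5 kcal/mol; this step is itself among the 85 steps counted.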